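`C[C@@:5]1(c2cc(F)cc(F)c2)[CH2:3][C:6](=O)[O:7]1`

Which bonds have to be made and broken among C3, C5, C6 and O7 in `C[C@@:5]1(c2cc(F)cc(F)c2)[CH2:3][C:6](=O)[O:7]1>>C[C:5](c1cc(F)cc(F)c1)=[CH2:3].O=[C:6]=[O:7]`, and what barrier does this step have in two kinds of calculation?

The step drawn here, read from left to right, is a loss of carbon dioxide from a beta-lactone ([2+2] cycloreversion to an alkene).

C3-C6 and C5-O7 have to break. C3-C5 rises to a double bond, and O7-C6 rises to a double bond. No bond is made between atoms that are unbonded in the reactant: all four bonds named here are bonds of one ring. The reactant `C[C@@:5]1(c2cc(F)cc(F)c2)[CH2:3][C:6](=O)[O:7]1` contains a four-membered ring, in which C5 is joined to C3 and O7, and C6 is joined to C3 and O7. C3-C6 and C5-O7 share no atom, and neither do C3-C5 and O7-C6.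

Beyond its two ring bonds, C5 carries a methyl group and a phenyl ring with fluorine at both meta positions. It is the one stereocentre drawn in the reactant. C3 is a methylene carbon with two hydrogens and no substituent. C6 is a carbonyl carbon, with a doubly bonded oxygen outside the ring, and O7 is the ring oxygen.

Two molecules stand on the right. The alkene `[CH2:3]=[C:5](C)c1cc(F)cc(F)c1` has the new double bond C3-C5: C3 is now a terminal methylene, and C5 bears the methyl group and the fluorinated phenyl ring and is no longer a stereocentre. In carbon dioxide, `O=[C:6]=[O:7]`, C6 now bears two double bonds to oxygen, one of them to O7.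

Gas phase, electronic energies, barriers from the reactant at its lowest located minimum; the geometries come from B3LYP-D3(BJ)/def2-SVP.

39.4 kcal/mol at M06-2X/def2-TZVP, 39.3 kcal/mol at ωB97M-V/def2-TZVP: this step's barrier moves by -0.1 kcal/mol between the two.

In its class, 166 steps computed alike, the same change comes to -0.6 kcal/mol in the median and to between -1.2 kcal/mol and 0.0 kcal/mol in eight of ten: this step lies inside that span.

In eight of ten or more of these steps the class's median, added to the barrier at M06-2X/def2-TZVP, gave the barrier at ωB97M-V/def2-TZVP to within 0.6 kcal/mol: on a next step of the class computed alike allow for that much.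

Held against this step: the sum, 38.8 kcal/mol, lies 0.5 kcal/mol from the barrier at ωB97M-V/def2-TZVP, 39.3 kcal/mol: inside the allowance.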